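Exam question: which bonds are made and broken in the ring opening `Clc1ccc([C@H:3]2[CH:5]=[CH:6][O:9]2)cc1>>Clc1ccc(/[CH:3]=[CH:5]\[CH:6]=[O:9])cc1`, and how high is the barrier of this step?

O9-C3 breaks, O9-C6 rises to a double bond, C5-C3 rises to a double bond, and C6-C5 drops to a single bond. No bond forms between two atoms that were unbonded in the reactant, and only one connection is lost.

The reactant is a four-membered ring of C3, C5, C6 and O9. C3 is the one saturated ring carbon: it carries a hydrogen and a para-chlorophenyl group, and it is joined to O9 and to C5. C5 and C6 are the two carbons of the ring alkene, each with one hydrogen. C6 is joined to O9 as well, so the ring oxygen links C3 and C6. C3 is also the one stereocentre as drawn.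

Once O9-C3 breaks, the four atoms stand as an open chain: C3 joined to C5, C5 joined to C6, C6 joined to O9. The valences then balance inside that chain. C3 has lost its bond to oxygen and takes up a second bond to C5; O9 has lost its bond to C3 and takes up a second bond to C6; C5 and C6 give up their second bond to each other. Two electron pairs carry all of this as drawn: the pair between O9 and C3 ends up between O9 and C6, and the pi pair of the ring alkene ends up between C5 and C3.

The product is an open-chain aldehyde. C6 is the aldehyde carbon with O9 as its carbonyl oxygen, and C3 and C5 are the carbons of the alkene that joins the aryl ring to the aldehyde group. As drawn, the chlorophenyl group on C3 and the aldehyde group on C5 stand on the same side of that double bond, and C3 is no longer a stereocentre. The step is an isomerisation: one molecule goes in, one comes out, and every hydrogen stays on its carbon.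

No structure was relaxed in a solvent: each number there rests on single points at the gas-phase geometries and is set against the gas phase; energies are electronic, at B3LYP-D3(BJ)/def2-SVP, the barrier counted from the minimum at the reactant end of the path; 0.5 kcal/mol or less counts as about the same. The calculation gives the ring opening a barrier of 23.6 kcal/mol in the gas phase. In the conductor-like model acetonitrile lowers the barrier by 1.8 kcal/mol and toluene lowers it by 0.9 kcal/mol. In SMD acetonitrile lowers the barrier by 1.3 kcal/mol and toluene lowers it by 0.6 kcal/mol. The conductor-like model and SMD lie within 0.5 kcal/mol of each other in the barrier, for each solvent. The charges are IAO charges.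

The labelled atoms are C3, the ring carbon bearing the chlorophenyl group, the alkene carbons C5 and C6, and the ring oxygen O9, and the bonds that change at them are O9-C3, O9-C6, C5-C3 and C6-C5. The labelled atoms bear 0.23 e more charge, whatever its sign, at the transition state than at the reactant end of the path. In every 100 steps computed alike whose labelled atoms bear over 0.10 e more charge, signs aside, at the transition state, acetonitrile in the conductor-like model lowers the barrier in 64, raises it in 15 and leaves it about the same in 21: this step belongs to the 64 with the lower barrier; in SMD acetonitrile lowers this step's barrier.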